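A: In `C[C@@H]1[C@@H](Sc2ccccc2)[C@@H:4]2[CH:2]=[N:6][C@H:7]1[N:1]=[N:3]2>>C[C@@H]1[C@@H](Sc2ccccc2)[CH:4]=[CH:2][N:6]=[CH:7]1.[N:3]#[N:1]` the phenylthio group stands on the ring carbon next to C4, and the methyl group stands on the ring carbon next to C7.

B: And C4 and C7 themselves?

A: Each carries one nitrogen of the bridge N3-N1, C4 through C4-N3 and C7 through N1-C7. The other two bridges are C2 with N6, joined by a double bond, and the two substituted carbons.

B: What must change?

A: C4-N3 and N1-C7 break, and `N#N` leaves. C4-C2 rises to a double bond, C7-N6 rises to a double bond, N3-N1 rises to a triple bond, and N6-C2 drops to a single bond. The step drawn here, read from left to right, is a retro-Diels-Alder loss of dinitrogen from the bicyclic adduct of an azine and an alkene.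

B: Then the questions. How high is the saddle point, from which starting point is it counted, and does the number stay put when the level of theory or the medium is changed?

A: Take them in turn. The level is ωB97M-V/def2-TZVP//B3LYP-D3(BJ)/def2-SVP in the gas phase and the energies are given in electronic energy, unless something else is named; a barrier is counted from the reactant at its lowest located minimum.

B: How high, then, on that count?

A: The calculation finds a 10.4 kcal/mol barrier in electronic energy above the reactant at its lowest located minimum at ωB97M-V/def2-TZVP//B3LYP-D3(BJ)/def2-SVP in the gas phase.

B: One molecule goes in, and the path has a reactant end of its own. What does the count from the minimum there come to?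

A: That count yields a 10.6 kcal/mol barrier in electronic energy above the minimum at the reactant end of the path at ωB97M-V/def2-TZVP//B3LYP-D3(BJ)/def2-SVP in the gas phase.

B: Now the same geometries at other levels. What does each give?

A: Keeping the structures of the saddle point and of the minima on both sides as B3LYP-D3(BJ)/def2-SVP gave them, the barrier in electronic energy above the reactant at its lowest located minimum in the gas phase is 7.9 kcal/mol at B3LYP-D3(BJ)/def2-SVP, 6.6 kcal/mol at B3LYP/6-31G(d), 9.7 kcal/mol at M06-2X/6-31G(d), 11.3 kcal/mol at PBE0-D3(BJ)/def2-SVP and 10.4 kcal/mol at ωB97M-V/def2-TZVP.

B: Measured against the geometry's own level, how far does each one move?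

A: Take the smallest set of three. First, going from B3LYP-D3(BJ)/def2-SVP to B3LYP/6-31G(d)//B3LYP-D3(BJ)/def2-SVP, in electronic energy in the gas phase, lowers the barrier, counted from the reactant at its lowest located minimum, by 1.3 kcal/mol. Next, going from B3LYP-D3(BJ)/def2-SVP to M06-2X/6-31G(d)//B3LYP-D3(BJ)/def2-SVP, in electronic energy in the gas phase, raises the barrier, counted from the reactant at its lowest located minimum, by 1.9 kcal/mol. Then, going from B3LYP-D3(BJ)/def2-SVP to PBE0-D3(BJ)/def2-SVP//B3LYP-D3(BJ)/def2-SVP, in electronic energy in the gas phase, raises the barrier, counted from the reactant at its lowest located minimum, by 3.4 kcal/mol.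

B: What do the continuum solvent models do to the barrier?

A: Start with one solvent: going from the gas phase to a conductor-like polarizable continuum model of acetonitrile at B3LYP-D3(BJ)/def2-SVP, in electronic energy, raises the barrier, counted from the reactant at its lowest located minimum, by 1.3 kcal/mol. With its second model, going from the gas phase to the SMD (solvation model based on density) continuum model of acetonitrile at B3LYP-D3(BJ)/def2-SVP, in electronic energy, raises the barrier, counted from the reactant at its lowest located minimum, by 2.1 kcal/mol. For the other solvent, going from the gas phase to a conductor-like polarizable continuum model of toluene at B3LYP-D3(BJ)/def2-SVP, in electronic energy, moves the barrier, counted from the reactant at its lowest located minimum, by 0.8 kcal/mol, which counts as about the same. With the second model of that solvent, going from the gas phase to the SMD (solvation model based on density) continuum model of toluene at B3LYP-D3(BJ)/def2-SVP, in electronic energy, raises the barrier, counted from the reactant at its lowest located minimum, by 1.3 kcal/mol.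

B: Where does the step lead?

A: The step has a reaction energy of -35.4 kcal/mol in electronic energy between the minima at the two ends of the path at B3LYP-D3(BJ)/def2-SVP in the gas phase. The step shows a reaction energy of -36.9 kcal/mol in electronic energy between the minima at the two ends of the path at ωB97M-V/def2-TZVP//B3LYP-D3(BJ)/def2-SVP in the gas phase.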